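Consider the rearrangement `O=CC[C:4]#[C:9][CH2:3][OH:6]>>O=CC[C:4](=[C:9]=[CH2:3])[OH:6]`, in which a hydroxyl group changes its carbon within one molecule. How high is the barrier, and how long are O6-C4 and O6-C3 at the transition state? Unless something else is named, an energy here is an electronic energy at B97-D3/def2-mSVP in the gas phase, and a barrier is counted from the reactant as the data set optimised it. The energies at B97-D3/def2-mSVP are those of the data set of Grambow, Pattanaik and Green; the set checked that the motion of the imaginary mode fits the bonds that change and reports no path followed down from the saddle point; bond orders, charges and any energy named at B3LYP-D3(BJ)/def2-SVP are ours, on the data set's geometries.

Which bonds change? In the reactant O6 is bonded to the methylene carbon C3, C3 is bonded to C9, and C9 holds a triple bond to C4. In the product O6 is bonded to C4, and C3 is a terminal methylene carbon of a chain with two adjacent double bonds. So O6-C4 forms and O6-C3 breaks. C9-C4 drops to a double bond, and C3-C9 rises to a double bond.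

What kind of transition state does this ask for? O6 has to hold on to both C3 and C4, and these two carbons are joined through C9. The reacting atoms O6, C3, C9 and C4 therefore form a ring of four atoms.

How long are the two bonds to oxygen in that ring? The reactant has O6-C3 measuring 1.43 Å in the reactant as the data set optimised it, and the product has O6-C4 measuring 1.38 Å in the product as the data set optimised it. For the saddle point the calculation gives lengths of 1.76 Å for O6-C4 and 1.83 Å for O6-C3 at the transition state.

How far has each bond come in its change? Here charges are IAO charges and bond orders are Wiberg bond orders in the IAO basis, at B3LYP-D3(BJ)/def2-SVP on the data set's geometries. On the share of each: O6-C4 has made 52% of its change in bond order at the transition state, and O6-C3 has made 44% of its change in bond order. In the carbon chain the calculation finds C9-C4 with a bond order of 2.03 and C3-C9 with a bond order of 1.28. As to where the saddle point lies between the two sides, the saddle point is central.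

Does the oxygen carry extra charge while it is held between two carbons? The calculation gives -0.52 e on O6 in the reactant as the data set optimised it and then -0.51 e on O6 at the transition state.

How high is the barrier for this four-membered ring? The calculation gives a barrier of 59.8 kcal/mol in electronic energy at B97-D3/def2-mSVP in the gas phase (above the reactant as the data set optimised it).

How do the two sides compare in energy, and what does the way back cost? For the step the calculation gives a reaction energy of -9.8 kcal/mol in electronic energy at B97-D3/def2-mSVP in the gas phase (between the two sides as the data set optimised them). For the back reaction it gives a reverse barrier of 69.6 kcal/mol in electronic energy at B97-D3/def2-mSVP in the gas phase (above the product as the data set optimised it).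

The answer: a barrier of 59.8 kcal/mol in electronic energy at B97-D3/def2-mSVP in the gas phase (above the reactant as the data set optimised it); O6-C4 at 1.76 Å and O6-C3 at 1.83 Å at the transition state.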